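Look at the drawing of the cyclopropyl case first: `CC/[N:6]=[C:9](\C)[N:4](C1CC1)[C:1](C)=O>>CC[N:6](/[C:9](C)=[N:4]/C1CC1)[C:1](C)=O`. An acetyl group sits on N4, with C1 as its carbonyl carbon. N4 also carries the cyclopropyl group and is joined to C9. C9 carries a methyl group and a double bond to N6, and N6 carries an ethyl group. Both nitrogens hang on C9, so the acetyl group only has to hop across the three-atom unit N4, C9, N6. In the product C1 sits on N6: the C1-N6 bond forms and C1-N4 breaks, while N4-C9 rises to a double bond and C9-N6 drops to a single bond.

The partner is `CC/[N:6]=[C:9](\C)[N:4](CC#N)[C:1](C)=O`. Here a cyanomethyl group stands on N4, a methylene carbon with a cyano group at its end, where the other case has a ring carbon. Nothing else differs. The one change therefore sits directly on an atom that loses a bond. How high is the barrier in each case? Does the swap show up at the breaking bond on N4, or also at N6, two bonds away from it?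

Energies come into it now. What follows is electronic energy at ωB97M-V/def2-TZVP on geometries from B3LYP-D3(BJ)/def2-SVP in the gas phase wherever nothing else is named, with each barrier counted from the reactant at its lowest located minimum. For the swap on N4, going from the cyclopropyl member to the cyanomethyl member lowers the barrier in electronic energy above the reactant at its lowest located minimum at ωB97M-V/def2-TZVP//B3LYP-D3(BJ)/def2-SVP in the gas phase by 1.9 kcal/mol, from 32.7 kcal/mol to 30.8 kcal/mol.

Now the transition state. The group was changed on N4, and the bond to ask about next is C1-N4. C1-N4 at the transition state of the cyanomethyl member, 1.71 Å, is longer than that bond at the transition state of the cyclopropyl member, 1.67 Å. What about the new bond at N6, and how do the two bonds to C1 compare within each member? C1-N6 at the transition state of the cyclopropyl member, 1.77 Å, is longer than C1-N4, 1.67 Å, and C1-N6 at the transition state of the cyanomethyl member, 1.77 Å, is longer than C1-N4, 1.71 Å.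

Progress along the path is judged here from bond orders, and the bond orders are of Wiberg's kind, in the IAO basis, at B3LYP-D3(BJ)/def2-SVP. The two members are about the same in the C1-N6 distance and the mean share of their change in bond order that the two forming and breaking bonds have made, all at the transition state. As for the place of the saddle point on the path, the transition state is central in both members.

How evenly do the two bonds to C1 change? The calculation has a synchronicity of 0.93 at the transition state of the cyclopropyl member against a synchronicity of 0.98 at the transition state of the cyanomethyl member. At the transition state of the cyanomethyl member, C1-N6 and C1-N4 are about equally far along.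

Where does the step end once the acetyl group has settled on N6? The reaction energy in electronic energy between the separate, relaxed molecules of the two sides at ωB97M-V/def2-TZVP//B3LYP-D3(BJ)/def2-SVP in the gas phase for the cyclopropyl member, -2.0 kcal/mol, and that for the cyanomethyl member, -2.0 kcal/mol, are about the same.

A second pair of barriers closes the comparison. The barrier in electronic energy above the reactant at its lowest located minimum at B3LYP-D3(BJ)/def2-SVP in the gas phase for the cyclopropyl member, 29.9 kcal/mol, and that for the cyanomethyl member, 30.2 kcal/mol, are about the same.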